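`C[C@@:6]12CC[C@@H:8]([N:5]=[N:7]1)[N:3]=[N:4]2>>C[C:6]1=[N:7][N:5]=[CH:8]CC1.[N:3]#[N:4]`

`CS[C@H]1C[C@H:8]2[N:5]=[N:7][C@:6]1(C)[N:4]=[N:3]2>>CS[C@H]1C[CH:8]=[N:5][N:7]=[C:6]1C.[N:3]#[N:4]`

One class holds both reactions shown: taken from left to right as drawn, either one is a retro-Diels-Alder loss of dinitrogen from the bridged adduct of an azine and an alkene or allene.

Both the hydrogen member and the methylthio member start from one core: two ring carbons, C6 and C8, joined by three bridges. Bridge one is N4-N3, a nitrogen-nitrogen double bond, tied in through C6-N4 and N3-C8. Bridge two is N5-N7, also a double bond, tied in through C6-N7 and C8-N5. Bridge three is a two-carbon chain. C6 carries a methyl group, C8 a hydrogen.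

Right-hand side, two molecules. One is dinitrogen, made of N3 and N4. The other is a six-membered ring of four carbons and two nitrogens.

Bond changes, the same for both members: C6-N4 breaks and N3-C8 breaks. C6-N7 rises to a double bond, and C8-N5 rises to a double bond. N5-N7 drops to a single bond. N4-N3 rises to a triple bond.

The one changed group: a hydrogen of the hydrogen member's chain carbon bonded to C6 is a methylthio group in the methylthio member. The group therefore sits next to C6, on neither reacting carbon itself. On the right-hand side it stands on that same carbon, next to C6, in the six-membered ring.

Which member has the lower, that is the more negative, reaction energy is said only for differences above 1.0 kcal/mol; both reaction energies are defined alike: the difference between the separate, relaxed molecules of the two sides, with the left-hand side subtracted; the four reaction energies are electronic energies, computed at B3LYP-D3(BJ)/def2-SVP; structures are not part of the comparison: reactants and products are the gas-phase ones in both media.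

The hydrogen member has a reaction energy of -32.3 kcal/mol in the gas phase, the methylthio member one of -34.0 kcal/mol, so that the methylthio member lies 1.7 kcal/mol lower.

For the reaction energy in a conductor-like polarizable continuum model of acetonitrile the calculation returns -32.8 kcal/mol for the hydrogen member and -34.8 kcal/mol for the methylthio member; the two differ by 2.0 kcal/mol, with the methylthio member the lower.

Run the methylthio member's reaction forwards and the hydrogen member's backwards, on paper: the energy of that exchange is the methylthio member's reaction energy less the hydrogen member's.

As the medium changes, the hydrogen member's reaction energy shifts by -0.5 kcal/mol, the methylthio member's by -0.8 kcal/mol: the difference goes from -1.7 kcal/mol to -2.0 kcal/mol, a change of 0.3 kcal/mol.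

From 385 reactions of this class 416 pairs were formed and counted: a reaction energy shifts by 2.4 kcal/mol in the median, a difference by 0.3 kcal/mol (sizes only); eight in ten differences change by 0.7 kcal/mol at most; 191 pairs can be ranked in the gas phase, and in the conductor-like model of acetonitrile the ranking is unchanged in 157, reversed in none and lost, as too close, in 34; this pair is one of the pairs counted for the class.

For one more pair from the class, estimate the difference in the conductor-like model of acetonitrile by the one in the gas phase; eight times out of ten the two lie within 0.7 kcal/mol; the ranking is kept in 157 of 191 ranked pairs; one reaction energy alone shifts by 2.4 kcal/mol in the median, at least double the 0.3 kcal/mol of a difference; the 0.7 kcal/mol reflects how the differences scatter, not how accurate the continuum model is.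

This pair's own difference changes by 0.3 kcal/mol between the two settings, within the rule's 0.7 kcal/mol; and the methylthio member keeps the lower reaction energy from the gas phase to the conductor-like model of acetonitrile.

How often such an estimate holds was counted on some computed cases of the class; for further cases it may hold less often.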